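`c1ccc([C:1]#[N+:2][S-:7])cc1.c1cc([C:8]#[CH:6])co1>>c1ccc(-[c:1]2[n:2][s:7][cH:6][c:8]2-c2ccoc2)cc1`

`c1ccc([C:1]#[N+:2][S-:7])cc1.COC[C:8]#[CH:6]>>COC[c:8]1[c:1](-c2ccccc2)[n:2][s:7][cH:6]1`

The two reactions shown share their class: either one, taken from left to right as drawn, is a 1,3-dipolar cycloaddition of a nitrile sulfide to an alkyne.

The single change between the two reactions is the group on C8: a 3-furyl group in the 3-furyl member, a methoxymethyl group in the methoxymethyl member. Two molecules stand on the left-hand side of each reaction. One is the same nitrile sulfide in both members: a phenyl ring on C1, a triple bond from C1 to N2 and a single bond from N2 to S7, with a formal positive charge on N2 and a formal negative charge on S7. The other is a terminal alkyne with a triple bond between C8 and C6; C6 bears a hydrogen and C8 bears the varied group. One neutral molecule stands on the right-hand side, with a five-membered ring of C1, N2, S7, C6 and C8. It has two new bonds: C1-C8 forms, S7-C6 forms, and the ring closes. The triple bonds of the left-hand side are gone: C1 and N2, and likewise C8 and C6, are joined by ring bonds. The formal charges on N2 and S7 are gone as well. The varied group sits directly on C8, an atom whose bonds change: on the left-hand side at one end of the alkyne, on the right-hand side on a ring atom between C1 and C6. In the 3-furyl member the atom bonded to C8 is a carbon of the furan ring; in the methoxymethyl member it is a methylene carbon, which carries the methoxy oxygen.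

Right-hand side less left-hand side, taken between the separate, relaxed molecules of the two sides: that is either member's reaction energy; which member has the lower, that is the more negative, reaction energy is said only for differences above 1.0 kcal/mol; only the medium changes; the reaction energies stay electronic and at B3LYP-D3(BJ)/def2-SVP; structures are not part of the comparison: reactants and products are the gas-phase ones in both media.

The 3-furyl member's reaction energy in the gas phase amounts to -77.1 kcal/mol, the methoxymethyl member's to -81.6 kcal/mol, so that the methoxymethyl member lies 4.5 kcal/mol lower.

In a conductor-like polarizable continuum model of toluene the 3-furyl member shows a reaction energy of -75.3 kcal/mol, the methoxymethyl member one of -79.6 kcal/mol; the difference comes to 4.3 kcal/mol, and the lower value belongs to the methoxymethyl member.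

The methoxymethyl member's reaction energy less the 3-furyl member's equals the energy of an exchange on paper, in which the methoxymethyl member's reaction runs forwards and the 3-furyl member's backwards.

The step from the gas phase to the conductor-like model of toluene changes the reaction energy of the 3-furyl member by +1.8 kcal/mol and that of the methoxymethyl member by +2.0 kcal/mol; the difference was -4.5 kcal/mol and becomes -4.3 kcal/mol: a change of 0.2 kcal/mol.

From 325 reactions of this class 434 pairs were formed and counted: this change of medium shifts a reaction energy by 1.8 kcal/mol and the difference within a pair by 0.2 kcal/mol, median sizes; in eight pairs out of ten the difference changes by at most 0.5 kcal/mol; a lower member can be named in the gas phase in 229 pairs: in the conductor-like model of toluene the same member is lower in 209, the other in none, and the call is too close in 20; this pair is one of the pairs counted for the class.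

In the case of one more pair from this class, take the difference as it stands in the gas phase and use that value in the conductor-like model of toluene: eight pairs out of ten stay within 0.5 kcal/mol; of the 229 ranked pairs the ranking survives in 209; single reaction energies are shifted at least twice as much, 1.8 kcal/mol against 0.2 kcal/mol in the median; the counts compare one setting with the other and give no verdict on the continuum model.

Carried over unchanged, this pair's difference would be off by 0.2 kcal/mol, within the 0.5 kcal/mol allowed; the ranking is the same both times: the methoxymethyl member lies lower in the gas phase and in the conductor-like model of toluene.

How often such an estimate holds was counted on some computed cases of the class; for further cases it may hold less often.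

On the same geometries the more reliable ωB97M-V/def2-TZVP gives gas-phase reaction energies of -85.0 kcal/mol for the 3-furyl member and -87.1 kcal/mol for the methoxymethyl member.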